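`[H]/N=[C:5]1\[O:4][CH2:7][C:2]1(C)C`

Two methyl groups on C2 and an imine group on C5 stand at the reacting atoms of `[H]/N=[C:5]1\[O:4][CH2:7][C:2]1(C)C>>C[C:2](C)=[C:5]=N.[O:4]=[CH2:7]`. This step is classed by the bonds that change in it: a carbon-carbon bond breaks, a carbon-oxygen bond breaks, a carbon-carbon single bond becomes a double bond and a carbon-oxygen single bond becomes a double bond; the other members are steps that start from one molecule, taken from two public data sets and computed anew, that share this pattern. Of a structure only the changing bonds, and which of them have an atom in common, decide on membership; 9 non-hydrogen atoms is the largest member's size. The reactant `[H]/N=[C:5]1\[O:4][CH2:7][C:2]1(C)C` is an oxetane, a four-membered ring that runs from C2 to C5, O4 and C7 and closes back on C2. C2 is a quaternary carbon: besides its two ring neighbours it holds both methyl groups. The imine nitrogen on C5 bears one hydrogen, and C5 itself has no hydrogen. C7 is a methylene carbon with two hydrogens, flanked by O4 and C2. C2-C7 breaks and O4-C5 breaks; these two bonds lie on opposite edges of the ring, so the ring splits into a fragment holding C2 and C5 and a fragment holding O4 and C7. C2-C5 rises to a double bond, and C7-O4 rises to a double bond. One product, `C[C:2](C)=[C:5]=N`, is a ketenimine, in which C5 now bears two double bonds, one to C2 and one to nitrogen. The other, `[CH2:7]=[O:4]`, is formaldehyde, with O4 as its carbonyl oxygen on C7. Both barriers are electronic energies in the gas phase, counted from the minimum at the reactant end of the path, on geometries from B3LYP-D3(BJ)/def2-SVP. This step's barrier reads 66.1 kcal/mol at M06-2X/def2-TZVP and 66.8 kcal/mol at ωB97M-V/def2-TZVP, a move by +0.7 kcal/mol. That move has a median of -0.9 kcal/mol in its class (99 steps computed alike) and runs from -1.5 kcal/mol to +0.7 kcal/mol in eight of ten: this step lies at the upper edge of that span. A median move of -0.9 kcal/mol is less than the scatter around it: the allowance counts for more than the median; what carries over to a next step computed alike is the barrier at M06-2X/def2-TZVP plus the class's median, with an allowance of 1.6 kcal/mol, as an estimate of the barrier at ωB97M-V/def2-TZVP: it held in eight of ten or more of these steps. Left as it stands, this step's 66.1 kcal/mol at M06-2X/def2-TZVP lies 0.7 kcal/mol from its barrier at ωB97M-V/def2-TZVP; with the median added the sum reads 65.2 kcal/mol and misses by 1.6 kcal/mol: within the allowance; on this step the median added makes the miss larger, not smaller. This step is one of the 99 steps counted.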